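`NC1C[CH:1](O)[CH:8]1[OH:5]`

Hydroxyl groups sit on the two neighbouring ring carbons C1 and C8, and an amino group sits on the ring carbon next to C8, in the reaction `NC1C[CH:1](O)[CH:8]1[OH:5]>>NC(C[CH2:1]O)[CH:8]=[O:5]`.

A carbon-hydrogen bond forms, a carbon-carbon bond breaks, a hydrogen-oxygen bond breaks and a carbon-oxygen single bond becomes a double bond: this pattern the step shares with the other members of its class, steps that start from one molecule, all from two public data sets, all recomputed at one level. The class takes in which changing bonds share an atom and leaves out all else in a structure; in size the members go up to 10 non-hydrogen atoms.

What is the reactant? It is an amino diol built on a cyclobutane, a ring of four carbons. Each of C1 and C8 also bears one hydrogen. The oxygen of the hydroxyl group on C8 is O5, and its hydrogen is H5. The fourth ring carbon is a methylene group, and it links C1 to the carbon with the amino group.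

Which bonds change between the named atoms? Four bonds change, all among C1, C8, O5 and H5. O5-H5 breaks, and C1-H5 forms. C1-C8 breaks: this is the ring bond between the two carbons that bear oxygen. C8-O5 rises to a double bond.

What do the reacting atoms make up at the saddle point? C1, C8, O5 and H5 form a ring of four atoms.

What is new in the product? The carbon ring is open, and the product is a chain, an amino aldehyde. C8 is the aldehyde carbon, with its one hydrogen and its double bond to O5. C1 is now a methylene carbon with a terminal hydroxyl group, and its second hydrogen is the former H5.

B3LYP-D3(BJ)/def2-SVP for energies, geometries and harmonic frequencies alike, an ideal gas at 298.15 K and 1 atm; in this class one molecule passes through the saddle point, and barriers count from the minimum at the reactant end of the path. A free energy of activation holds more than the electronic barrier: the changes in zero-point energy and thermal enthalpy, and the entropy change times minus the temperature.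

In electronic energy the barrier is 75.4 kcal/mol, in free energy 71.5 kcal/mol: this step's correction comes to -3.9 kcal/mol. Counted over 191 of the class's steps, the correction has a median of -5.2 kcal/mol; the middle four fifths reach from -6.4 kcal/mol to -3.9 kcal/mol; the step told here lies at the upper end of that range.

For a further step of the class: its electronic barrier less 5.2 kcal/mol, margin 1.3 kcal/mol: enough in at least four of five counted steps. What the median correction gives here, 70.2 kcal/mol, misses the computed 71.5 kcal/mol by 1.3 kcal/mol: inside the margin.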